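Notes to self on the chloro-diene plus thiophene aldehyde cycloaddition. The forecaster could see the drawn structures, the list of bonds that change, and the level and medium that were asked for. It saw no energy, no length and no bond order from the calculation.

The reaction as drawn is `Cl[C:9]([CH:8]=[CH2:1])=[CH2:6].c1csc([CH:2]=[O:7])c1>>Cl[C:9]1=[CH:8][CH2:1][O:7][C@H:2](c2cccs2)[CH2:6]1`. For the names used below, partner A is `[CH2:1]=[CH:8][C:9](=[CH2:6])Cl`, which bears C1, C6, C8 and C9, and partner B is `[O:7]=[CH:2]c1cccs1`, which bears C2 and O7. Reading the drawing: C6-C2 forms and C1-O7 forms, and a ring of six atoms closes. C9-C8 rises to a double bond. C6-C9 drops to a single bond, C8-C1 drops to a single bond, and C2-O7 drops to a single bond. The chlorine stays on C9 and the thiophene ring stays on C2. The transition state is the endo one, with the reacting atoms in a ring of six.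

Now the forecast, cut down to what fed its guesses. The forecaster reasoned that the diene's filled frontier orbital would have its largest lobes on the terminal carbons. It reasoned that the aldehyde's empty frontier orbital would be concentrated on the carbonyl carbon, not on the oxygen. The forecaster concluded that the carbon-carbon bond should be the tighter of the two new bonds at the saddle point, and that the carbon-oxygen bond should be the longer one. On the barrier, the forecaster judged that chlorine would neither help nor hurt the diene much. It thought that the thiophene ring would help the aldehyde only slightly, and that an aldehyde with no acid present would be a weak reaction partner. The forecaster argued that the climb should therefore come out above that of an all-carbon case. On the position, the forecaster reasoned that trading two double bonds for two single bonds would release only some energy, so the saddle point should lie about midway between the two sides.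

On to the calculation, geometry before energies. The optimised saddle point has a single imaginary frequency of 551i cm-1. In that structure I find C6-C2 at 2.10 Å at the transition state. The forecast of 2.05 Å for C6-C2 was 0.05 Å too short, which counts as a hit. The other new bond comes next, with C1-O7 at 1.93 Å. For this carbon-oxygen contact, the forecast of 2.30 Å for C1-O7 was 0.37 Å too long. For reference, the finished ring has C6-C2 at 1.54 Å at the product end of the path and C1-O7 at 1.41 Å.

How far have the bonds come at that point? A definition is needed here: by bond order is meant the Wiberg bond order in the IAO basis, at B3LYP-D3(BJ)/def2-SVP. Bond by bond, C6-C2 has made 45% of its change in bond order at the transition state, and C1-O7 has made 44% of its change in bond order. Set side by side, the bond order of C6-C2 at the transition state, 0.44, and that of C1-O7, 0.43, are about the same. The saddle point also carries a synchronicity of 0.99 at the transition state. As for the course of the path, along the path C6-C2 and C1-O7 change together. Averaged, the two forming bonds have made 44% of their change in bond order on average at the transition state. On where the saddle point lies, the blind forecast that the transition state would be central holds: this is a central transition state.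

Now the energies. The convention for these notes: energies are given in electronic energy at ωB97M-V/def2-TZVP//B3LYP-D3(BJ)/def2-SVP in the gas phase, unless something else is named, and a barrier is counted from the separated molecules. The ring closure comes with a -23.3 kcal/mol reaction energy in electronic energy between the separate, relaxed molecules of the two sides at ωB97M-V/def2-TZVP//B3LYP-D3(BJ)/def2-SVP in the gas phase. Splitting the climb at the geometry level into its parts, the 29.2 kcal/mol of electronic energy to distort partner A, the 13.3 kcal/mol of electronic energy to distort partner B and the electronic interaction energy of -22.7 kcal/mol between them add up to the barrier of 19.8 kcal/mol in electronic energy above the separated molecules at B3LYP-D3(BJ)/def2-SVP in the gas phase. A note on the medium: going from the gas phase to a conductor-like polarizable continuum model of acetonitrile at B3LYP-D3(BJ)/def2-SVP, in electronic energy, raises the barrier, counted from the separated molecules, by 1.5 kcal/mol. The number to remember for the climb is a 25.2 kcal/mol barrier in electronic energy above the separated molecules at ωB97M-V/def2-TZVP//B3LYP-D3(BJ)/def2-SVP in the gas phase. The blind forecast of 27.0 kcal/mol for the barrier in electronic energy above the separated molecules at ωB97M-V/def2-TZVP//B3LYP-D3(BJ)/def2-SVP in the gas phase was 1.8 kcal/mol too high, which counts as a hit.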